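`C/[CH:8]=[CH:1]\C.C[C:5](N)=[O:6]`

Which bonds have to be made and broken at C5, O6, C1 and C8 in `C/[CH:8]=[CH:1]\C.C[C:5](N)=[O:6]>>C[C@@:5]1(N)[O:6][C@@H:1](C)[C@H:8]1C`? In this step a carbon-carbon bond forms, a carbon-oxygen bond forms, a carbon-carbon double bond becomes a single bond and a carbon-oxygen double bond becomes a single bond; the steps of its class, steps that start from two molecules, taken from a public data set and computed anew, all share this pattern of bonds between the same elements. The class takes in which changing bonds share an atom and leaves out all else in a structure; in size the members go up to 10 non-hydrogen atoms.

What are the two molecules? One is a butene whose double bond joins C1 and C8. Each of these two carbons bears one methyl group and one hydrogen, and the two methyl groups stand cis across the double bond. The other molecule is acetamide: its carbonyl carbon C5 bears a methyl group and an amino group and is double-bonded to the oxygen O6. Both molecules are neutral as drawn, and neither holds a ring.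

Which atom joins which? The carbonyl carbon C5 binds to C8, and C5-C8 forms. The carbonyl oxygen O6 binds to C1, and O6-C1 forms. In the butene C1-C8 drops to a single bond, and in the amide C5-O6 drops to a single bond.

What shape does the step take at its saddle point? There the reacting atoms form a ring of four atoms.

What is new in the product? It is an oxetane, with a new ring of four atoms. C5 now bears the methyl group, the amino group and two ring bonds, C1 bears the ring oxygen, and C8 bears C5.

Electronic energies in the gas phase, barriers from the separated molecules; both levels on geometries from B3LYP-D3(BJ)/def2-SVP. The barrier of this step: 58.8 kcal/mol at B3LYP-D3(BJ)/def2-SVP; 61.8 kcal/mol at ωB97M-V/def2-TZVP; the move, +3.0 kcal/mol. For that change the class's median is +1.0 kcal/mol over 193 steps computed alike; eight of ten lie between -0.5 kcal/mol and +3.1 kcal/mol; this step lies inside that span. A median move of +1.0 kcal/mol is less than the scatter around it: the allowance counts for more than the median; for a next step computed alike expect the barrier at ωB97M-V/def2-TZVP within 2.1 kcal/mol of its barrier at B3LYP-D3(BJ)/def2-SVP plus the class's median: eight of ten or more of the counted steps lay inside. This step's own barriers, 58.8 kcal/mol at B3LYP-D3(BJ)/def2-SVP and 61.8 kcal/mol at ωB97M-V/def2-TZVP, differ by 3.0 kcal/mol; the class's median added gives a sum of 59.8 kcal/mol, 2.0 kcal/mol away: within the allowance. The 193 steps counted include this step.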